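Notes to self, reading the groups off the drawing: `O[CH:1]=[O:8].C=[CH:5][N:7](C)C>>C=[CH:5][O:8][CH:1](O)[N:7](C)C`. Two small neutral molecules, neither with a ring and neither with a formal charge. The left partner is formic acid, `O[CH:1]=[O:8]`: C1 carries a hydrogen and a hydroxyl group and has a double bond to O8. The right partner is an enamine, `C=[CH:5][N:7](C)C`: C5 carries a hydrogen, a methylene end joined by a double bond, and the nitrogen N7. N7 bears two methyl groups on top of its bond to C5. So the reacting atoms are one carbon and one oxygen of the acid, and one carbon and the nitrogen of the enamine.

Steps of two public data sets, computed anew, with the same pattern of forming, breaking and order-changing bonds between the same elements make up its class.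

Now the step itself. Two bonds form and one breaks, and a fourth bond changes its order. N7-C1 forms, joining the amine nitrogen to the acid carbon. C5-O8 forms, joining the vinyl carbon to the former carbonyl oxygen. N7-C5 breaks, which takes the dimethylamino group off the vinyl carbon. C1-O8 drops to a single bond. All of this happens in the same step, and the reacting atoms form a ring of four atoms at the saddle point: C1, O8, C5 and N7. No hydrogen changes its partner: the hydroxyl group stays whole on C1, and the methylene end stays double-bonded to C5.

The product is `C=[CH:5][O:8][CH:1](O)[N:7](C)C`. C1 now bears four single bonds, to its hydrogen, the hydroxyl group, the dimethylamino group and O8. C5 bears O8 where the nitrogen stood, which makes O8 the link between a vinyl group and C1.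

On geometries from B3LYP-D3(BJ)/def2-SVP throughout: electronic energies in the gas phase, with barriers from the separated molecules. +0.2 kcal/mol: by so much this step's barrier moves from M06-2X/def2-TZVP, 52.9 kcal/mol, to ωB97M-V/def2-TZVP, 53.1 kcal/mol. Over 121 steps of the class, computed alike, that change has a median of -1.0 kcal/mol; its middle eight tenths run from -2.4 kcal/mol to -0.1 kcal/mol: this step lies over the upper end of that span. A next step of this class computed alike: its barrier at M06-2X/def2-TZVP plus the class's median, give or take 1.4 kcal/mol, is what to expect at ωB97M-V/def2-TZVP: it held in eight of ten or more of these steps. For this step too the sum came within the allowance: 51.9 kcal/mol, 1.2 kcal/mol from its barrier at ωB97M-V/def2-TZVP; that allowance is the span's longer side: a step can lie beyond the nearer end of the span and within the allowance; taken as it is, the barrier at M06-2X/def2-TZVP misses that at ωB97M-V/def2-TZVP by 0.2 kcal/mol; this step is itself among the 121 steps counted.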